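`COC(=O)c1ccc([C:6]#[N+:7][CH-:2][C:5](C)=[CH2:9])cc1>>COC(=O)c1ccc([C:6]2=[N:7][CH:2]=[C:5](C)[CH2:9]2)cc1`

`CC(C)C[C:6]#[N+:7][CH-:2][C:5](C)=[CH2:9]>>CC(C)C[C:6]1=[N:7][CH:2]=[C:5](C)[CH2:9]1`

Each of the two reactions drawn here, read from left to right, is a 1,5-electrocyclisation of a C-vinyl nitrile ylide.

The single change between the two structures is the group on C6: the 4-(methoxycarbonyl)phenyl member carries there a benzene ring with a methoxycarbonyl ester at the para position, and the isobutyl member carries an isobutyl group, attached through its methylene carbon. Everything else is drawn alike in the two reactants. C6 is joined by a triple bond to N7, which bears a formal positive charge. N7 is bonded to C2, a carbon with one hydrogen and a formal negative charge. C2 is bonded to C5, which holds a methyl group and a double bond to the methylene end C9. In both reactions C6-C9 forms, joining the two ends of this chain. C5-C9 drops to a single bond, C2-C5 rises to a double bond, and C6-N7, triple in the reactant, is drawn double in the product. The varied group stands directly on C6, an atom that gains a bond; in the 4-(methoxycarbonyl)phenyl member the ester lies across the benzene ring from C6. Each product is neutral, a five-membered ring of four carbons and one nitrogen. Its ring runs C6, N7, C2, C5, C9, with the methyl group on C5 and the varied group on C6, and C9 is a ring methylene between C5 and C6.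

The numbers compared are electronic energies in the gas phase; no structure is optimised anew for either level: the geometries are those of B3LYP-D3(BJ)/def2-SVP; for either member a barrier is the height above the reactant at its lowest located minimum; at 1.0 kcal/mol or less a gap counts as too close to call.

The barriers at B3LYP/def2-SVP are 13.8 kcal/mol for the 4-(methoxycarbonyl)phenyl member and 15.4 kcal/mol for the isobutyl member, a gap of 1.6 kcal/mol with the 4-(methoxycarbonyl)phenyl member as the lower.

At B3LYP-D3(BJ)/def2-SVP the barrier is 12.6 kcal/mol for the 4-(methoxycarbonyl)phenyl member and 13.4 kcal/mol for the isobutyl member; at 0.8 kcal/mol apart the two are too close to call.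

The 4-(methoxycarbonyl)phenyl member's barrier moves by -1.2 kcal/mol from B3LYP/def2-SVP to B3LYP-D3(BJ)/def2-SVP, the isobutyl member's by -2.0 kcal/mol; with its sign, as the isobutyl member's barrier less the 4-(methoxycarbonyl)phenyl member's, the gap reads +1.6 kcal/mol and then +0.8 kcal/mol: a move of 0.8 kcal/mol.

Across 112 counted pairs of 98 reactions in this class, a barrier's move has a median size of 1.1 kcal/mol, a gap's move one of 0.4 kcal/mol, and eight of ten gaps move by no more than 0.8 kcal/mol; among the 61 pairs with a called gap at B3LYP/def2-SVP the order is the same at B3LYP-D3(BJ)/def2-SVP for 47, the other way round for none and too close to call for 14; this pair is one of those counted.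

If a further pair of this class is in question, what the gap is at B3LYP/def2-SVP serves as the estimate at B3LYP-D3(BJ)/def2-SVP, and 0.8 kcal/mol is what eight of ten keep within; a barrier by itself moves by 1.1 kcal/mol in the median, at least twice as far as a gap (0.4 kcal/mol); the 0.8 kcal/mol comes from the spread of the gaps' moves and holds nothing of the error of either level.

Worked on this pair: a move of 0.8 kcal/mol, within the 0.8 kcal/mol that eight of ten keep; the pair's order, called at B3LYP/def2-SVP, comes too close to call at B3LYP-D3(BJ)/def2-SVP.

How often such an estimate holds was counted on some computed cases of the class; for further cases it may hold less often.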